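Question: in the step `Clc1ccc(/[C:3](=[CH:9]/[CH:6]=[CH2:2])[CH:5]=[CH2:8])cc1>>Clc1ccc([C:3]2=[CH:5][CH2:8][CH2:2][CH:6]=[CH:9]2)cc1`, which bonds change between which labelled atoms, and what barrier does the calculation give for it? The step drawn here, read from left to right, is a 6 pi electrocyclic ring closure. C3 bears the one substituent on the carbon chain, a phenyl ring with a chlorine atom para to the point of attachment, and C3 stands next to C5 and C9 in the chain. The other five reacting atoms bear hydrogen alone: one each on C5, C9 and C6, two each on C2 and C8. The reactant is an open chain of six carbons, running C8, C5, C3, C9, C6, C2, with the double bonds C5-C8, C3-C9 and C2-C6 separated by the single bonds C3-C5 and C6-C9. C8 and C2 are its two methylene ends. Across C3-C9 the structure is drawn with C5 and C6 cis to each other and the aryl group trans to C6. Between the two structures, C2-C8 forms: this is the one new bond as drawn, a single bond joining the two methylene ends. No bond breaks. C5-C8 drops to a single bond, C3-C9 drops to a single bond, and C2-C6 drops to a single bond. C3-C5 rises to a double bond, and C6-C9 rises to a double bond. New in the product is a six-membered carbon ring. In it C8 and C2 are neighbouring methylene groups, C3 is a ring alkene carbon that keeps the chlorinated aryl group, and C5, C9 and C6 each keep one hydrogen. The geometries come from B3LYP-D3(BJ)/def2-SVP; the barriers, electronic energies in the gas phase, count from the reactant at its lowest located minimum. This step's barrier is 26.7 kcal/mol at B3LYP-D3(BJ)/def2-SVP and 29.3 kcal/mol at ωB97M-V/def2-TZVP: it moves by +2.6 kcal/mol. For that change the class's median is +1.8 kcal/mol over 171 steps computed alike; eight of ten lie between +1.0 kcal/mol and +3.1 kcal/mol; this step lies inside that span. What to allow for on a next step of this class computed alike: 1.3 kcal/mol around the barrier at B3LYP-D3(BJ)/def2-SVP with the class's median added, as in eight of ten or more of these steps. Tried on this step: 28.5 kcal/mol expected, 29.3 kcal/mol found at ωB97M-V/def2-TZVP: off by 0.8 kcal/mol, inside the allowance.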